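`C[B:5](C)[O:9][C:7](c1ccc(Cl)cc1)=[CH2:8].[CH2:3]=[O:4]`

The bonds to make are C8-C3 and B5-O4, the bond to break is O9-B5, and you can find all three atom pairs in the reaction as drawn: `C[B:5](C)[O:9][C:7](c1ccc(Cl)cc1)=[CH2:8].[CH2:3]=[O:4]>>C[B:5](C)[O:4][CH2:3][CH2:8][C:7](c1ccc(Cl)cc1)=[O:9]`. As drawn, from left to right, this step is an aldol addition of a boron enolate to an aldehyde over a ring of six in which boron passes from the enolate's oxygen to the aldehyde's. What stands on the left? The boron enolate `C[B:5](C)[O:9][C:7](c1ccc(Cl)cc1)=[CH2:8]` has a double bond from C7 to the methylene end C8, and its oxygen O9 holds B5. A para-chlorophenyl group sits on C7, with the chlorine para to the ring carbon bonded to C7, and two methyl groups sit on B5. The other molecule is formaldehyde, `[CH2:3]=[O:4]`, with a double bond between C3 and O4. And on the right? You see a single open-chain molecule, `C[B:5](C)[O:4][CH2:3][CH2:8][C:7](c1ccc(Cl)cc1)=[O:9]`, a ketone with its carbonyl at C7 and a dimethylboron group on O4 at the other end of the chain. What becomes of each bond? C8-C3 is a new carbon-carbon bond, joining the methylene end of the enolate to the carbon of formaldehyde. B5-O4 is a new boron-oxygen bond, and O9-B5 is lost. As drawn, C7-O9 rises to a double bond, C8-C7 drops to a single bond, and O4-C3 drops to a single bond. What do you find on the two carbons of the new bond? Each of C3 and C8 carries two hydrogens. Both reaction energies are taken between the separate, relaxed molecules of the two sides, the reactant side's energy being taken off the product side's; throughout this class two molecules become one; energies, geometries and harmonic frequencies alike come from B3LYP-D3(BJ)/def2-SVP, gas phase. This step's reaction energy is -37.1 kcal/mol in electronic energy and -32.2 kcal/mol with zero-point energy: a correction of +4.9 kcal/mol. The correction is a change in zero-point energy, the energy that every vibration keeps even at absolute zero: two molecules end as one, so free motion has turned into further vibrations, and the product side holds more zero-point energy. Taking every class together, over 22,029 computed steps in which two molecules become one, none larger than 28 non-hydrogen atoms, the corrections have their median at +4.5 kcal/mol; +3.4 kcal/mol to +5.6 kcal/mol holds four in five; for a similar step of a class not counted here: add 4.5 kcal/mol to its electronic reaction energy; margin 1.1 kcal/mol. That margin comes from the classes counted, most of them cycloadditions, and holds less often outside them. Narrowed to this class (54 counted steps) the median correction is +4.2 kcal/mol and four in five fall between +3.5 kcal/mol and +4.8 kcal/mol; this step's own correction lies over that range. With the class known, add 4.2 kcal/mol to a further step's electronic reaction energy to get the one with zero-point energy, with a margin of 0.7 kcal/mol (how far that range reaches from its median); a margin here is on the correction alone, not on the reaction energy's own accuracy. This step by the coarser rule: -32.6 kcal/mol, against -32.2 kcal/mol from the calculation, a gap of 0.4 kcal/mol, inside that rule's margin of 1.1 kcal/mol. With the class known, -37.1 kcal/mol plus 4.2 kcal/mol comes to -32.9 kcal/mol, which leaves 0.7 kcal/mol to the computed -32.2 kcal/mol, inside the class's margin of 0.7 kcal/mol; on this step the rule by the count of molecules is the closer of the two; since the class's margin is the longer side of the class's range, a step beyond the end nearer the median can still lie inside that margin.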